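`Cl/[CH:3]=[CH:4]\[CH:2]=[CH2:1].N#C/[CH:9]=[CH:7]/Cl`

Every member carries the same dienophile, `N#C/[CH:9]=[CH:7]/Cl`, with a cyano group on C9 and a chlorine on C7. Each diene has a methylene end at C1, and its other end, C3, bears the one group that varies. The chloro diene is `[CH2:1]=[CH:2]/[CH:4]=[CH:3]\Cl`, the cyano diene `C=C/C=C\C#N`, the acetoxy diene `C=C/C=C\OC(C)=O` and the methoxy diene `C=C/C=C\OC`.

What happens to these atoms? Two bonds form, C1-C9 and C3-C7, and the reacting atoms close a ring of six atoms. C2-C4 rises to a double bond. C1-C2 drops to a single bond, C4-C3 drops to a single bond and C9-C7 drops to a single bond. In the drawn product the group from C3 stands on the ring carbon next to the one bearing chlorine, and the cyano group stands on the carbon joined to the methylene C1.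

How do the four groups differ as drawn? In the acetoxy and methoxy members C3 is bonded to an oxygen atom, and in the acetoxy member that oxygen also carries a carbonyl carbon. In the chloro member C3 bears a chlorine atom. In the cyano member it bears the carbon of the cyano group. In all four, the atom that differs stands directly on a reacting carbon.

What should that do to the barrier? The forecaster reasoned that the dienophile was electron-poor because of its cyano group, and that the barrier should fall as the diene became richer in electrons. The methoxy member should then have the lowest barrier, with the oxygen lone pair expected to feed straight into the diene. The acetoxy member should come second, because its ester carbonyl was thought to pull on that oxygen. Chlorine was thought to donate weakly and withdraw inductively, and the chloro member should be slower still. The cyano member should have the highest barrier, with an electron-poor diene expected to pair poorly with an electron-poor dienophile.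

How high are the barriers? Energies first: the level is ωB97M-V/def2-TZVP//B3LYP-D3(BJ)/def2-SVP in the gas phase and the energies are given in electronic energy, unless something else is named; a barrier is counted from the separated molecules. The blind forecast that the barriers would rise in the order the methoxy member, the acetoxy member, the chloro member and the cyano member does not hold: in rising order of the barrier in electronic energy above the separated molecules at ωB97M-V/def2-TZVP//B3LYP-D3(BJ)/def2-SVP in the gas phase: the acetoxy member, 19.5 kcal/mol; the methoxy member, 21.1 kcal/mol; the cyano member, 25.3 kcal/mol, and the chloro member, 25.6 kcal/mol, about the same. Across the series the calculation finds a range of 6.1 kcal/mol between the lowest and the highest value of the barrier in electronic energy above the separated molecules at ωB97M-V/def2-TZVP//B3LYP-D3(BJ)/def2-SVP in the gas phase in the series.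

Where do the four transition states stand? The charges are IAO charges and the bond orders are of Wiberg's kind, in the IAO basis, at B3LYP-D3(BJ)/def2-SVP. The transition state is early in all four members. Turning to the new bonds, C3-C7 at the transition state of the chloro member, 2.16 Å, is shorter than C1-C9, 2.38 Å, and C1-C9 at the transition state of the acetoxy member, 2.33 Å, is longer than C3-C7, 2.13 Å. C3-C7 at the transition state of the methoxy member, 2.17 Å, is shorter than C1-C9, 2.30 Å. C1-C9 at the transition state of the cyano member, 2.25 Å, and C3-C7, 2.25 Å, are about the same, and C1-C9 and C3-C7 are about equally far along at the transition state of the cyano member.

How evenly do the bonds change? The evenness comes as a synchronicity of 0.88 at the transition state of the chloro member and a synchronicity of 0.90 at the transition state of the acetoxy member. Beside these stand a synchronicity of 0.95 at the transition state of the methoxy member and a synchronicity of 0.99 at the transition state of the cyano member.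

What of the reaction energies? In rising order of the reaction energy in electronic energy between the separate, relaxed molecules of the two sides at ωB97M-V/def2-TZVP//B3LYP-D3(BJ)/def2-SVP in the gas phase: the acetoxy member, -47.8 kcal/mol; the chloro member, -46.1 kcal/mol; the methoxy member, -44.1 kcal/mol; the cyano member, -42.2 kcal/mol. Does the reaction energy go along with the barrier here? Among the four members, in four of the five pairs that differ in both, the lower barrier in electronic energy above the separated molecules at ωB97M-V/def2-TZVP//B3LYP-D3(BJ)/def2-SVP in the gas phase goes with the lower reaction energy between the separate, relaxed molecules of the two sides, in the other one with the higher.

The next quantity sits on C3, the atom that bears the varied group. The calculation places -0.13 e on C3 at the transition state of the chloro member and -0.18 e on C3 at the transition state of the cyano member. The two members with oxygen on that atom have 0.07 e on C3 at the transition state of the acetoxy member and 0.09 e on C3 at the transition state of the methoxy member. Does the charge on C3 at the transition state go along with the barrier? Among the four members, in every pair that differs in both, the lower barrier in electronic energy above the separated molecules at ωB97M-V/def2-TZVP//B3LYP-D3(BJ)/def2-SVP in the gas phase goes with the more positive charge on C3 at the transition state; in one further pair the barrier differs though that charge does not.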